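Three bonds are at stake in `C[S@+:2]([CH2-:4])[CH2:1][CH:6](CC#N)CC#N>>C[S:2][CH3:4].N#CC[C:6](CC#N)=[CH2:1]`: H6-C4, H6-C6 and C1-S2. As drawn, from left to right, this step is an alpha',beta elimination of a free sulfonium ylide over five centres, the ylide carbon taking the beta hydrogen, giving an alkene and a sulfide. The left side is one molecule, `[CH2-:4][S@@+:2](C)[CH2:1][CH:6](CC#N)CC#N`, neutral overall with two formal charges: S2 is the positive sulfonium centre and C4, a methylene carbon on it, is the negative ylide carbon. S2 is drawn as a stereocentre with a defined configuration and bears a methyl group besides C4 and C1. C1 is a methylene carbon that joins S2 to C6. C6 is a methine carbon with H6 as its one hydrogen, and two cyanomethyl groups sit on it. The right side is two neutral molecules with no formal charges. One is dimethyl sulfide, `C[S:2][CH3:4]`, which holds S2 and C4; in it C4 is a methyl carbon, and S2 is no stereocentre. The other is the alkene `[CH2:1]=[C:6](CC#N)CC#N`, which holds C1 and C6, with C1 as its methylene end. H6-C4 is the new bond. H6-C6 breaks, C1-S2 breaks, and C6-C1 rises to a double bond. In this class one molecule becomes two; the geometries, the harmonic frequencies and the energies all come from one level, B3LYP-D3(BJ)/def2-SVP in the gas phase; both reaction energies are differences between the separate, relaxed molecules of the two sides, product side less reactant side; free energies are for ideal gases at 298.15 K, each species at 1 atm. A correction of -13.6 kcal/mol leads from this step's reaction energy of -29.7 kcal/mol in electronic energy to -43.3 kcal/mol in free energy. -12.6 kcal/mol is the entropy term by itself: splitting one molecule into two trades vibration for translation and rotation; the remaining -1.0 kcal/mol of the correction comes from zero-point energy and thermal enthalpy. For the 8,144 computed steps of whatever class in which one molecule becomes two, the largest with 24 non-hydrogen atoms, the middle one of the corrections is -15.1 kcal/mol; four in five stay between -17.1 kcal/mol and -13.3 kcal/mol; so a step of no known class is estimated by its electronic reaction energy less 15.1 kcal/mol, with 2.0 kcal/mol as the margin. That margin comes from the steps counted, most of which lose a small molecule, and does not hold for every class: many steps that split a molecule take off about 18 kcal/mol. -12.9 kcal/mol is the median correction of 50 counted steps of this one class; four in five of them lie from -13.6 kcal/mol to -11.8 kcal/mol; this step's own correction lies at the lower end of that range. Knowing the class sharpens the estimate: take 12.9 kcal/mol off the electronic reaction energy of a further step to reach the one in free energy, margin 1.1 kcal/mol, as far as that range reaches from the median; a margin here is on the correction alone, not on the reaction energy's own accuracy. Worked on this step, the rule by the count of molecules gives -44.8 kcal/mol; computed: -43.3 kcal/mol; 1.5 kcal/mol apart, inside the count's margin of 2.0 kcal/mol. With the class known, -29.7 kcal/mol less 12.9 kcal/mol comes to -42.6 kcal/mol, which leaves 0.7 kcal/mol to the computed -43.3 kcal/mol, inside the class's margin of 1.1 kcal/mol; on this step the class's rule is the closer of the two.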